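`O=[N+]([O-])c1cccc(-c2cccc(-[c:9]3[o:4][c:7](=O)[s:8][n:2]3)c2)c1`

Two bonds have to break here, C9-O4 and S8-C7, while C9-N2 and C7-O4 have to change order: `O=[N+]([O-])c1cccc(-c2cccc(-[c:9]3[o:4][c:7](=O)[s:8][n:2]3)c2)c1>>O=[C:7]=[O:4].O=[N+]([O-])c1cccc(-c2cccc([C:9]#[N+:2][S-:8])c2)c1`. As drawn, from left to right, this step is a loss of carbon dioxide from a 1,3,4-oxathiazol-2-one to a nitrile sulfide. The bonds on that list all lie within one ring of the starting molecule, and none of them joins two atoms that were apart. The starting molecule has three rings. The heterocycle is a five-membered ring that runs C9, O4, C7, S8, N2 and back to C9. C7 is its carbonyl carbon: it bears an oxygen outside the ring by a double bond and is held in the ring by single bonds to O4 and S8. C9 is bonded to O4 and N2 and carries the one substituent on the ring, an aryl group. That aryl group is a benzene ring, and meta to C9 it bears a second benzene ring, whose nitro group stands meta to the link between the two. N2 is bonded to C9 by the ring's double bond and to S8 by a single bond. None of the five ring atoms bears a hydrogen. Both benzene rings and the nitro group stay as drawn. S8-C7 breaks and C9-O4 breaks, and the ring comes apart into two molecules. C7-O4 rises to a double bond, and C7 now bears two doubly bonded oxygens as carbon dioxide. C9-N2 rises to a triple bond in the other product, where C9 bears the aryl group, N2 carries a formal positive charge, and S8, bonded to nitrogen alone, carries a formal negative charge. The geometries come from B3LYP-D3(BJ)/def2-SVP; the barriers, electronic energies in the gas phase, count from the reactant at its lowest located minimum. At B3LYP-D3(BJ)/def2-SVP this step's barrier is 34.0 kcal/mol, at B3LYP-D3(BJ)/def2-TZVP 33.3 kcal/mol: a move by -0.7 kcal/mol. Eight of ten of the 170 steps of its class computed alike show a move between -1.0 kcal/mol and -0.3 kcal/mol, with a median of -0.6 kcal/mol: this step lies inside that span. The barrier at B3LYP-D3(BJ)/def2-SVP with the class's median added came within 0.4 kcal/mol of the barrier at B3LYP-D3(BJ)/def2-TZVP in eight of ten or more of these steps: allow for as much on a next step of the class. For this step too the sum came within the allowance: 33.4 kcal/mol, 0.1 kcal/mol from its barrier at B3LYP-D3(BJ)/def2-TZVP; with nothing added the two barriers lie 0.7 kcal/mol apart; this step is itself among the 170 steps counted. On the same geometries the more reliable ωB97M-V/def2-TZVP gives this step a barrier of 41.6 kcal/mol.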